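`COC(OC)[C:9](/[CH:2]=[CH:4]\[CH:1]=[CH2:7])=[O:6]`

The forecaster thought first of a ring closure: a dienone whose six atoms O6, C9, C2, C4, C1 and C7 lie in one conjugated row would fold so that the two ends meet. Writing that down for myself with the structures next to it. The reactant is `COC(OC)[C:9](/[CH:2]=[CH:4]\[CH:1]=[CH2:7])=[O:6]`, the product is `COC(OC)[C:9]1=[CH:2][CH:4]=[CH:1][CH2:7][O:6]1`, a six-membered ring with one oxygen in it. Read off the drawings: C7-O6 forms. C1-C4 rises to a double bond, and C2-C9 rises to a double bond. C7-C1 drops to a single bond, C4-C2 drops to a single bond, and C9-O6 drops to a single bond. Nothing breaks. The dimethoxymethyl group hangs on C9 and takes no part in the list of changing bonds.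

Now the reasoning toward the guesses. The forecaster reasoned that the saturated group on C9 would contribute next to nothing to the barrier. It reasoned that closures with an oxygen at one end should cost less than those of an all-carbon triene, since the oxygen's lone pair and the polarised carbonyl would make the bond formation look like an attack of oxygen on the terminal carbon. The barrier was expected to include an entropic price for freezing the chain into the folded shape. For the geometry, the forecaster pictured the pi bonds as only partly redistributed at the top, so the new bond should still stand well above its final length there. For the position, the forecaster argued that the step should be roughly thermoneutral, with an enol ether gained and a carbon-oxygen double bond given up, so that the transition state would lie midway between the two sides.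

On to the calculation, geometry to begin with. The optimised saddle point has a C7-O6 distance of 1.97 Å at the transition state, against a C7-O6 distance of 1.43 Å at the product end of the path. On that distance, the blind forecast of 2.05 Å for C7-O6 at the transition state is 0.08 Å longer than the calculated value and counts as a hit.

Next question for my notes: how high is the climb? A convention before any energy: what follows is free energy (harmonic, 1 atm) at ωB97M-V/def2-TZVP on geometries from B3LYP-D3(BJ)/def2-SVP in the gas phase wherever nothing else is named, with each barrier counted from the reactant at its lowest located minimum. The closure comes out with a barrier of 23.6 kcal/mol in free energy (harmonic, 1 atm) above the reactant at its lowest located minimum at ωB97M-V/def2-TZVP//B3LYP-D3(BJ)/def2-SVP in the gas phase. The blind forecast of 24.0 kcal/mol for the barrier in free energy (harmonic, 1 atm) above the reactant at its lowest located minimum at ωB97M-V/def2-TZVP//B3LYP-D3(BJ)/def2-SVP in the gas phase lies 0.4 kcal/mol over the calculated value and counts as a hit. For the balance of the two sides the calculation finds a -0.6 kcal/mol reaction energy in free energy (harmonic, 1 atm) between the separate, relaxed molecules of the two sides at ωB97M-V/def2-TZVP//B3LYP-D3(BJ)/def2-SVP in the gas phase. Also worth noting, the path has a single stage.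

Then the question of how far the bonds have come at the top. A word on terms: by bond order is meant the Wiberg bond order in the IAO basis, by charge the IAO charge, at B3LYP-D3(BJ)/def2-SVP. The new bond appears as C7-O6 with a bond order of 0.39 at the transition state, and C7-O6 has covered 38% of the way to its product bond order. Along the carbon chain I note C7-C1 with a bond order of 1.43, C1-C4 with a bond order of 1.42 and C4-C2 with a bond order of 1.41. At the carbonyl end stand C2-C9 with a bond order of 1.30 and C9-O6 with a bond order of 1.52. The charges at the two ends, for completeness: C7 carries a charge of -0.24 e on C7 at the reactant end of the path and a charge of -0.10 e on C7 at the transition state. O6 carries a charge of -0.41 e on O6 at the reactant end of the path and a charge of -0.38 e on O6 at the transition state. Where the saddle point lies along the path: the blind forecast that the transition state would be central does not hold: this is an early transition state.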